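Which groups sit on the reacting atoms of `FC(F)[CH2:7][OH:4].COC(OC)[C:5](C)=[O:3]>>FC(F)[CH:7]=[O:4].COC(OC)[C@H:5](C)[OH:3]`? C7 carries H7 and O4, O4 bears H4, and C7 stands next to a carbon with two fluorines. C5 is the carbonyl carbon, double-bonded to O3, and it carries a methyl group and a dimethoxymethyl group. The step drawn here, read from left to right, is an uncatalysed transfer of two hydrogens from an alcohol to a carbonyl group. Two bonds form, H7-C5 and H4-O3, and two break, H7-C7 and O4-H4. C7-O4 rises to a double bond and C5-O3 drops to a single bond.

What could anyone anticipate from this alone? The forecaster reasoned that the step lacks a metal or acid to hold the two oxygens together. It thought that a compact cyclic arrangement would be needed and would be costly. The difluoromethyl group should make H7 less willing to leave and should add to the barrier. The dimethoxymethyl group should make C5 more electrophilic and should partly compensate. On the overall energy, two carbon substituents should stabilise a ketone carbonyl better than one stabilises an aldehyde carbonyl. The difluoromethyl group should destabilise the new aldehyde further, while the dimethoxymethyl group should destabilise the starting ketone and pull the energy back toward neutral. The forecaster concluded that the step would end uphill.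

What has to be known first is the height of the saddle point, and in what currency. Energies are given in electronic energy at ωB97M-V/def2-TZVP//B3LYP-D3(BJ)/def2-SVP in the gas phase and a barrier is counted from the separated molecules, unless something else is named. The calculation gives a barrier of 31.7 kcal/mol at ωB97M-V/def2-TZVP//B3LYP-D3(BJ)/def2-SVP in the gas phase, in electronic energy, above the separated molecules. The blind forecast of 43.0 kcal/mol for the barrier in electronic energy above the separated molecules at ωB97M-V/def2-TZVP//B3LYP-D3(BJ)/def2-SVP in the gas phase turned out 11.3 kcal/mol too high.

Is that the only defensible count? The same saddle point also carries a barrier of 39.3 kcal/mol at ωB97M-V/def2-TZVP//B3LYP-D3(BJ)/def2-SVP in the gas phase, in electronic energy, above the complex of the two partners. How far apart do the two zeros lie? Counted from the complex of the two partners the barrier in electronic energy at B3LYP-D3(BJ)/def2-SVP in the gas phase is 12.1 kcal/mol higher than counted from the separated molecules. Keep basis-set superposition in mind: with a double-zeta basis, partners that sit close use each other's basis functions, so the complex and the saddle point both come out a few kcal/mol too low relative to the separated molecules.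

Does the method matter once the geometries stay fixed? On the geometries optimised at B3LYP-D3(BJ)/def2-SVP, the saddle point's and those of the minima on both sides, the barrier in electronic energy above the separated molecules in the gas phase comes to 21.1 kcal/mol at B3LYP-D3(BJ)/def2-SVP, 30.9 kcal/mol at M06-2X/6-311+G(d,p), 24.9 kcal/mol at ωB97X-D/def2-SVP and 31.7 kcal/mol at ωB97M-V/def2-TZVP. Each shift can be stated against the level of the geometries. Going from B3LYP-D3(BJ)/def2-SVP to M06-2X/6-311+G(d,p)//B3LYP-D3(BJ)/def2-SVP, in electronic energy in the gas phase, raises the barrier, counted from the separated molecules, by 9.8 kcal/mol. Going from B3LYP-D3(BJ)/def2-SVP to ωB97X-D/def2-SVP//B3LYP-D3(BJ)/def2-SVP, in electronic energy in the gas phase, raises the barrier, counted from the separated molecules, by 3.8 kcal/mol.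

What does a surrounding continuum do to the count? The barrier, counted from the separated molecules, rises by 2.5 kcal/mol on the way from the gas phase into a conductor-like polarizable continuum model of acetonitrile, at B3LYP-D3(BJ)/def2-SVP, in electronic energy. The barrier, counted from the separated molecules, rises by 1.8 kcal/mol on the way from the gas phase into the SMD (solvation model based on density) continuum model of acetonitrile, at B3LYP-D3(BJ)/def2-SVP, in electronic energy. The second solvent needs the same check. The barrier, counted from the separated molecules, rises by 1.5 kcal/mol on the way from the gas phase into a conductor-like polarizable continuum model of toluene, at B3LYP-D3(BJ)/def2-SVP, in electronic energy. The barrier, counted from the separated molecules, rises by 1.4 kcal/mol on the way from the gas phase into the SMD (solvation model based on density) continuum model of toluene, at B3LYP-D3(BJ)/def2-SVP, in electronic energy.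

Where does the step lead? The path ends with a 14.2 kcal/mol reaction energy at ωB97M-V/def2-TZVP//B3LYP-D3(BJ)/def2-SVP in the gas phase, in electronic energy, between the minima at the two ends of the path. The geometry's own level shows a 14.9 kcal/mol reaction energy at B3LYP-D3(BJ)/def2-SVP in the gas phase, in electronic energy, between the minima at the two ends of the path. The step also has a 7.9 kcal/mol reaction energy at ωB97M-V/def2-TZVP//B3LYP-D3(BJ)/def2-SVP in the gas phase, in electronic energy, between the separate, relaxed molecules of the two sides. The blind forecast of 5.0 kcal/mol for the reaction energy in electronic energy between the separate, relaxed molecules of the two sides at ωB97M-V/def2-TZVP//B3LYP-D3(BJ)/def2-SVP in the gas phase turned out 2.9 kcal/mol too low.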